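Let us begin with what the two paths share. You start from the same two molecules both times: the azide `N#Cc1cccc(N=[N+]=[N-])c1` and the alkyne `C#CCC(=O)OC`. What do the labels tell you? In `N#Cc1cccc([N:2]=[N+:8]=[N-:1])c1` the nitrogen chain runs from N2, which carries the benzene ring with its cyano group, through N8 in the middle to N1 at the free end. In `COC(=O)C[C:9]#[CH:3]` the alkyne has two different carbons: C9 carries the methylene and the methyl ester group, and C3 carries a hydrogen. Either way, the product holds a five-membered ring of three nitrogens and two carbons. Two new bonds form on each path, and neither of them touches N8.

Where, then, is the fork? It lies in which carbon meets which nitrogen. Look at the substituted carbon at terminal nitrogen path, drawn as `N#Cc1cccc([N:2]=[N+:8]=[N-:1])c1.COC(=O)C[C:9]#[CH:3]>>COC(=O)C[c:9]1[n:1][n:8][n:2](-c2cccc(C#N)c2)[cH:3]1`. Here N2-C3 forms and N1-C9 forms, and the product is `COC(=O)Cc1cn(-c2cccc(C#N)c2)nn1`. Now look at the substituted carbon at substituted nitrogen path, drawn as `N#Cc1cccc([N:2]=[N+:8]=[N-:1])c1.COC(=O)C[C:9]#[CH:3]>>COC(=O)C[c:9]1[n:2](-c2cccc(C#N)c2)[n:8][n:1][cH:3]1`. Here N2-C9 forms and N1-C3 forms, and the product is `COC(=O)C[c:9]1[cH:3][n:1][n:8][n:2]1-c1cccc(C#N)c1`. Read the two rings atom by atom. In one, C3 stands between N2 and C9; in the other, N2 and C9 are direct neighbours.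

That leaves you with open questions. What do the two saddle points look like? How high is each barrier? Which path has the lower one? One convention before we go on: by bond order is meant the Wiberg bond order in the IAO basis, by charge the IAO charge, at B3LYP-D3(BJ)/def2-SVP.

Follow each path up to its saddle point, taking the terminal nitrogen case as your starting point. The optimised structure has N2-C3 at 2.22 Å and N1-C9 at 2.15 Å at the transition state of the substituted carbon at terminal nitrogen path. Turn to the rival path, where the partners of N1 and N2 are swapped. Its optimised structure has N2-C9 at 2.29 Å and N1-C3 at 2.06 Å at the transition state of the substituted carbon at substituted nitrogen path.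

Now for the heights, counted from the molecules you started with. Unless the sentence names something else, read every energy as electronic energy at ωB97M-V/def2-TZVP on geometries from B3LYP-D3(BJ)/def2-SVP in the gas phase and every barrier as measured from the separated molecules. In the calculation, from the substituted carbon at substituted nitrogen path to the substituted carbon at terminal nitrogen path the barrier in electronic energy above the separated molecules at ωB97M-V/def2-TZVP//B3LYP-D3(BJ)/def2-SVP in the gas phase goes up by 3.3 kcal/mol, from 16.5 kcal/mol to 19.8 kcal/mol. That brings us to the verdict: the substituted carbon at substituted nitrogen path is favoured over the substituted carbon at terminal nitrogen path, of the paths computed. And the products? For these, the computed comparison says that the reaction energy in electronic energy between the separate, relaxed molecules of the two sides at ωB97M-V/def2-TZVP//B3LYP-D3(BJ)/def2-SVP in the gas phase on the substituted carbon at substituted nitrogen path, -73.1 kcal/mol, is higher than that on the substituted carbon at terminal nitrogen path, -74.5 kcal/mol.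

What sets the two transition states apart? Take one question at a time. Where does each one stand along its path? Here, the transition state is early in both paths. How do the two new bonds compare within each structure? Begin with the terminal nitrogen case: N1-C9 at the transition state of the substituted carbon at terminal nitrogen path, 2.15 Å, is shorter than N2-C3, 2.22 Å. As for progress, at the transition state of the substituted carbon at terminal nitrogen path, N1-C9 and N2-C3 are about equally far along. On the rival path, N2-C9 at the transition state of the substituted carbon at substituted nitrogen path, 2.29 Å, is longer than N1-C3, 2.06 Å.

What about the charges on the reacting atoms? Take N1, the free end of the chain: the charge on N1 at the transition state of the substituted carbon at substituted nitrogen path, -0.12 e, and that at the transition state of the substituted carbon at terminal nitrogen path, -0.14 e, are about the same. Next comes N2, the atom with the benzene ring, where you can set a charge of -0.18 e on N2 at the transition state of the substituted carbon at terminal nitrogen path beside a charge of -0.20 e on N2 at the transition state of the substituted carbon at substituted nitrogen path. Then come the alkyne carbons. One saddle point has a charge of -0.17 e on C3 at the transition state of the substituted carbon at terminal nitrogen path and a charge of -0.03 e on C9. The other has a charge of -0.21 e on C3 at the transition state of the substituted carbon at substituted nitrogen path and a charge of 0.01 e on C9.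

One last question: what do the two barriers look like at the level that supplied the geometries? Set these numbers beside the gap you have already seen. The barrier in electronic energy above the separated molecules at B3LYP-D3(BJ)/def2-SVP in the gas phase on the substituted carbon at terminal nitrogen path, 14.1 kcal/mol, is higher than that on the substituted carbon at substituted nitrogen path, 9.8 kcal/mol.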